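Bonds to track in `N[C:4](=O)/[C:2](N)=[C:1](/N)[OH:8]>>N[C:1]#[C:2]N.N[C:4](=O)[OH:8]`: C4-O8 to make, C4-C2 and C1-O8 to break. A carbon-oxygen bond forms, a carbon-carbon bond breaks, a carbon-oxygen bond breaks and a carbon-carbon double bond becomes a triple bond: this pattern the step shares with the other members of its class, steps that start from one molecule, all from a public data set, all recomputed alike. The class takes in which changing bonds share an atom and leaves out all else in a structure; in size the members go up to 10 non-hydrogen atoms. The reactant is one open-chain alkene, neutral as drawn, with no formal charge on any atom. Its double bond joins C1 and C2, and each of these two carbons bears an amino group. C1 also bears the hydroxyl group, whose oxygen is O8, with one hydrogen on it. C2 also bears the carboxamide group through its carbonyl carbon C4, and C4 carries a carbonyl oxygen and an amino group of its own. The double bond is drawn with O8 and C4 on the same side. These two atoms share no bond in the reactant: the path between them runs through C1 and C2, three bonds long. At the saddle point the reacting atoms C1, C2, C4 and O8 form a ring of four atoms. Two molecules come out. One is diaminoacetylene, and what is new in it is the triple bond between C1 and C2, with an amino group as the only substituent on each carbon. The other is carbamic acid, and what is new in it is the C4-O8 bond, which puts a hydroxyl group on C4. Both barriers are electronic energies in the gas phase, counted from the minimum at the reactant end of the path, on geometries from B3LYP-D3(BJ)/def2-SVP. 92.6 kcal/mol at B3LYP/def2-SVP, 93.0 kcal/mol at B3LYP-D3(BJ)/def2-SVP: this step's barrier moves by +0.4 kcal/mol between the two. Eight of ten of the 87 steps of its class computed alike show a move between -0.6 kcal/mol and +0.7 kcal/mol, with a median of +0.1 kcal/mol: this step lies inside that span. A small median move, +0.1 kcal/mol: the allowance is what to mind; for a next step of this class computed alike, add the class's median to its barrier at B3LYP/def2-SVP and allow 0.7 kcal/mol either way for the barrier at B3LYP-D3(BJ)/def2-SVP: the sum lay that near in eight of ten or more of the steps counted. 0.4 kcal/mol is this step's miss with nothing added, 0.3 kcal/mol its miss with the median added (92.6 kcal/mol gives 92.7 kcal/mol, against 93.0 kcal/mol at B3LYP-D3(BJ)/def2-SVP); the second is within the allowance. This step is one of the 87 steps counted.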